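Look at the two molecules as drawn before you think about any energy. The larger one is `[H]/[N:5]=[C:8](N)/[C:6](N)=[NH+:9]\[CH2-:1]`. Its end carbon C1 is a methylene carrying a formal negative charge, and its neighbour N9 carries the formal positive charge. N9 is doubly bonded to C6, which bears an amino group. C6 is joined to C8, which bears an amino group of its own and is doubly bonded to the imine nitrogen N5. The small partner is `O[CH3:10]`: C10 carries the hydroxyl group and the hydrogen H10.

What has to happen to reach `N[C:8]([NH2:5])=[C:6](N)[NH:9][CH2:1][CH2:10]O`? C10-C1 forms, N5-H10 forms, and C10-H10 breaks, all in the same step. In the drawing C8-N5 and C6-N9 drop to single bonds, and C6-C8 rises to a double bond. The formal charges on C1 and N9 are gone in the product.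

The saddle point and the minima on both sides were optimised at B3LYP-D3(BJ)/def2-SVP; every other level is a single point on those structures. Now you can ask the questions. How high is the barrier at the level of the geometries? What do the other two levels give? How far does each number stand from that of the geometries' own level?

A word on convention: what follows is electronic energy at B3LYP-D3(BJ)/def2-SVP in the gas phase wherever nothing else is named, with each barrier counted from the separated molecules.

Take the levels by name, one after another: with the saddle point and the minima on both sides kept as optimised at B3LYP-D3(BJ)/def2-SVP, the barrier in electronic energy above the separated molecules in the gas phase comes to 33.1 kcal/mol at B3LYP-D3(BJ)/def2-SVP, 37.6 kcal/mol at B3LYP/def2-SVP and 36.5 kcal/mol at M06-2X/def2-TZVP.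

What separates the two levels that share a name apart from the dispersion term? Here, at B3LYP-D3(BJ)/def2-SVP, in electronic energy, the D3(BJ) dispersion term lowers the barrier, counted from the separated molecules, by 4.5 kcal/mol.

And the third level? As computed, set against B3LYP-D3(BJ)/def2-SVP, M06-2X/def2-TZVP//B3LYP-D3(BJ)/def2-SVP raises the barrier, counted from the separated molecules, by 3.4 kcal/mol, both in electronic energy in the gas phase.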